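The eye goes at once to the two trifluoromethyl groups of this step: `O=C(C(F)(F)F)[C:3]1=[C:10](C(F)(F)F)[O:9][C:4](=[O:6])[C:1]1=[O:5]>>[O+:6]#[C-:4].O=C(C(F)(F)F)[C:3]([C:10](C(F)(F)F)=[O:9])=[C:1]=[O:5]`. The step drawn here, read from left to right, is a loss of carbon monoxide from a furan-2,3-dione to an alpha-oxoketene.

What would those groups do to the cost of the step? The forecaster reasoned that both groups would pull electron density away from the ring carbonyls. Those carbonyls would then be poor in electrons, and the bonds to C4 should be weakened. It also expected the ketene product to gain from conjugation with its two acyl groups. The strong bond of carbon monoxide should help as well. The forecaster concluded that these effects together should ease the climb.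

Which bonds have to go? The ring as drawn has five atoms: C1, C3, C10, O9 and C4. C4 is bonded to O9 and to C1 and carries O6. C1 carries O5, C3 carries a trifluoroacetyl group, and C10 carries a trifluoromethyl group. On the right of the arrow, C4 and O6 stand alone as carbon monoxide, and C1 is the ketene carbon between O5 and C3. Two bonds break, O9-C4 and C4-C1, and none forms. O9-C10 rises to a double bond, C1-C3 rises to a double bond, C4-O6 rises to a triple bond, and C3-C10 drops to a single bond.

How would the two breaking bonds compare at the transition state? The forecaster judged the single bond C4-C1 between the two carbonyl carbons to be the weaker one. It expected that bond to have stretched further at the transition state. Lone-pair donation from oxygen should strengthen O9-C4, and that bond should lag.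

Where on the path would the transition state stand? Both bonds should be clearly lengthened and neither should be gone. The forecaster pictured a transition state midway between reactant and products.

Now the calculation, and the height of the climb. What follows is enthalpy at ωB97M-V/def2-TZVP on geometries from B3LYP-D3(BJ)/def2-SVP in the gas phase wherever nothing else is named, with each barrier counted from the reactant at its lowest located minimum. The calculation arrives at a barrier of 20.8 kcal/mol in enthalpy above the reactant at its lowest located minimum at ωB97M-V/def2-TZVP//B3LYP-D3(BJ)/def2-SVP in the gas phase. The blind forecast of 31.0 kcal/mol for the barrier in enthalpy above the reactant at its lowest located minimum at ωB97M-V/def2-TZVP//B3LYP-D3(BJ)/def2-SVP in the gas phase lies 10.2 kcal/mol over the calculated value. For the step as a whole there is a 3.8 kcal/mol reaction energy in enthalpy between the separate, relaxed molecules of the two sides at ωB97M-V/def2-TZVP//B3LYP-D3(BJ)/def2-SVP in the gas phase.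

What do the two breaking bonds measure? The oxygen side of C4 starts from O9-C4 measuring 1.41 Å at the reactant end of the path and arrives at O9-C4 measuring 2.13 Å at the transition state. The forecast of 1.85 Å for O9-C4 is 0.28 Å shorter than the calculated value.

The carbon side of C4 is the next question. It starts from C4-C1 measuring 1.55 Å at the reactant end of the path and arrives at C4-C1 measuring 2.06 Å at the transition state. The forecast of 2.05 Å for C4-C1 is 0.01 Å shorter than the calculated value and counts as a hit.

What has become of the remaining bonds of the ring and its carbonyls? By bond order is meant the Wiberg bond order in the IAO basis, by charge the IAO charge, at B3LYP-D3(BJ)/def2-SVP. The ring oxygen and its neighbour show O9-C10 with a bond order of 1.70 at the transition state, and the adjacent ring bond shows C3-C10 with a bond order of 1.15. On the ketene side the calculation has C1-C3 with a bond order of 1.34 and C1-O5 with a bond order of 2.01. The departing unit shows C4-O6 with a bond order of 2.44.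

Which way does the charge move around the leaving carbon? The calculation pairs C4 with a charge of 0.47 e at the reactant end of the path with C4 with a charge of 0.29 e at the transition state. The ring oxygen has O9 with a charge of -0.27 e at the reactant end of the path and O9 with a charge of -0.35 e at the transition state. The future ketene carbon has C1 with a charge of 0.30 e at the reactant end of the path and C1 with a charge of 0.44 e at the transition state.

How far have the two breaking bonds come, and where does that put the transition state? The bond order of O9-C4 at the transition state, 0.19, is smaller than that of C4-C1, 0.37. O9-C4 stands at 79% of its change in bond order at the transition state, and C4-C1 stands at 57% of its change in bond order. At the transition state, C4-C1 is less advanced than O9-C4. The forecast that C4-C1 would have stretched further and O9-C4 would lag does not hold. The path runs in one stage, and the calculation has a synchronicity of 0.84 at the transition state. The two breaking bonds have made 68% of their change in bond order on average at the transition state. As to the place of the transition state on the path, the blind forecast that the transition state would be central does not hold: the transition state is late.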